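The trifluoroacetyl member: `O=C(C(F)(F)F)[C@@H:7]1[CH2:4][C@@H:1]2[CH:5]=[CH:9][C@H:11]1[CH:8]=[CH:10]2>>O=C(C(F)(F)F)[CH:7]=[CH2:4].[cH:1]1[cH:5][cH:9][cH:11][cH:8][cH:10]1`. The acetyl(methyl)amino member: `CC(=O)N(C)[C@@H:7]1[CH2:4][C@H:1]2[CH:5]=[CH:9][C@@H:11]1[CH:8]=[CH:10]2>>CC(=O)N(C)[CH:7]=[CH2:4].[cH:1]1[cH:5][cH:9][cH:11][cH:8][cH:10]1`.

Taken from left to right as drawn, the one reaction is a retro-Diels-Alder loss of an alkene from a bicyclooctadiene to an arene and so is the other.

Shared by both: the left-hand side is one molecule, a bicyclooctadiene with bridgeheads C1 and C11 joined by three bridges, two of them holding the double bonds C5-C9 and C8-C10, the third holding the saturated link C4-C7. The right-hand side is two molecules: benzene, built from C1, C5, C9, C11, C8 and C10, and an alkene built from C4 and C7. Two bonds break, C1-C4 and C11-C7. C4-C7 rises to a double bond. In the benzene ring, C1-C5, C1-C10, C9-C11 and C11-C8, single on the left, gain double-bond character, while C5-C9 and C8-C10, drawn double on the left, become ring bonds of the arene.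

The one thing changed is the group on C7: in the trifluoroacetyl member it is trifluoroacetyl, bonded through its carbonyl carbon; in the acetyl(methyl)amino member it is acetyl(methyl)amino, bonded through its nitrogen. On the left-hand side it sits directly on C7, an atom whose bonds change, next to the bridgehead C11. On the right-hand side it sits on C7 again, at one end of the alkene double bond, with C4 as the methylene end.

In the solvent model no structure is relaxed again: reactants and products stand as optimised in the gas phase; which member has the lower, that is the more negative, reaction energy is said only for differences above 1.0 kcal/mol; only the medium changes; the reaction energies stay electronic and at B3LYP-D3(BJ)/def2-SVP; both reaction energies are defined alike: the difference between the separate, relaxed molecules of the two sides, with the left-hand side subtracted.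

The trifluoroacetyl member's reaction energy in the gas phase amounts to -5.1 kcal/mol, the acetyl(methyl)amino member's to -12.2 kcal/mol, so that the acetyl(methyl)amino member lies 7.1 kcal/mol lower.

The reaction energies in a conductor-like polarizable continuum model of acetonitrile are -6.8 kcal/mol (the trifluoroacetyl member) and -12.8 kcal/mol (the acetyl(methyl)amino member): a difference of 6.0 kcal/mol, and the acetyl(methyl)amino member lies lower.

Run the acetyl(methyl)amino member's reaction forwards and the trifluoroacetyl member's backwards, on paper: the energy of that exchange is the acetyl(methyl)amino member's reaction energy less the trifluoroacetyl member's.

The trifluoroacetyl member's reaction energy shifts by -1.7 kcal/mol between the gas phase and the conductor-like model of acetonitrile; the acetyl(methyl)amino member's shifts by -0.6 kcal/mol; the difference was -7.1 kcal/mol and becomes -6.0 kcal/mol: a change of 1.1 kcal/mol.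

For this class the count runs over 62 pairs, which draw on 62 reactions: the median shift of a reaction energy is 1.3 kcal/mol in size, the median change of a difference 0.2 kcal/mol; eight in ten differences change by 0.5 kcal/mol or less; ranking is possible in the gas phase for 26 pairs: in the conductor-like model of acetonitrile the ranking comes out the same in 22, opposite in none, too close to call in 4; that count includes this pair.

For a pair of the class that was not counted, no correction is applied: the difference in the gas phase is taken over in the conductor-like model of acetonitrile, and eight times out of ten that misses by 0.5 kcal/mol or less; the lower member stays the lower in 22 of 26 pairs that can be ranked; for a single reaction energy the median shift is 1.3 kcal/mol, two times the difference's 0.2 kcal/mol or more; the accuracy of the continuum model is not what these counts test.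

For this pair the rule is off by 1.1 kcal/mol, a miss outside the 0.5 kcal/mol that covers eight pairs in ten; in the gas phase as in the conductor-like model of acetonitrile, the lower reaction energy belongs to the acetyl(methyl)amino member.

How often such an estimate holds was counted on some computed cases of the class; for further cases it may hold less often.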